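Take the bonds that have to be made and broken in `CC(=O)[C:7]1=[CH:9]C(=O)C=CC1=O.C[C:6](=[O:2])[O:4][OH:8]>>CC(=O)[C@:7]12C(=O)C=CC(=O)[C@H:9]1[O:8]2.C[C:6]([OH:2])=[O:4]`. Three bonds form and two break. C7-O8 forms, C9-O8 forms and H8-O2 forms; O8-H8 breaks and O8-O4 breaks. What happens to O8, then? It leaves O4 and H8 and ends up bonded to both C7 and C9. And the rest of the drawing? C7-C9 drops to a single bond, O4-C6 rises to a double bond and C6-O2 drops to a single bond. Look at the ring as well: C7 carries a carbonyl group outside the ring, C9 carries a hydrogen, and the second carbon-carbon double bond of the ring stays as drawn. As drawn, from left to right, this step is an epoxidation of an alkene by a peracid (the Prilezhaev reaction). The transition state in the calculation has the s-cis shape: the exocyclic carbonyl group on C7 has its oxygen on the same side of its bond to C7 as the double bond C7-C9.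

Now, what do you mean when you say "the barrier" of this saddle point? From which zero do you count it? How far does the number move when you change the method on the same structures? And when you change the surroundings?

You need a convention for the energies: what follows is electronic energy at ωB97M-V/def2-TZVP on geometries from B3LYP-D3(BJ)/def2-SVP in the gas phase, with each barrier counted from the separated molecules, wherever nothing else is named. How high is the saddle point, then? The calculation finds a barrier of 29.9 kcal/mol in electronic energy above the separated molecules at ωB97M-V/def2-TZVP//B3LYP-D3(BJ)/def2-SVP in the gas phase.

The separated molecules are one place to start counting. The two partners also form a complex, and from that minimum you get a barrier of 37.4 kcal/mol in electronic energy above the complex of the two partners at ωB97M-V/def2-TZVP//B3LYP-D3(BJ)/def2-SVP in the gas phase. What separates the two zeros on the geometry's own footing? Counted from the complex of the two partners the barrier in electronic energy at B3LYP-D3(BJ)/def2-SVP in the gas phase is 10.8 kcal/mol higher than counted from the separated molecules. The depth of the complex is no sharp number here: in a double-zeta basis close partners borrow each other's basis functions, and that lowers both the complex and the transition state by a few kcal/mol against the separated molecules.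

Now keep the structures as they are and swap the method. The barrier in electronic energy above the separated molecules in the gas phase, always with the saddle point and the minima on both sides as optimised at B3LYP-D3(BJ)/def2-SVP, comes to 16.2 kcal/mol at B3LYP-D3(BJ)/def2-SVP, 31.0 kcal/mol at M06-2X/6-311+G(d,p), 22.0 kcal/mol at PBE0-D3(BJ)/def2-TZVP, 27.0 kcal/mol at ωB97X-D/def2-SVP and 29.9 kcal/mol at ωB97M-V/def2-TZVP. What does each move away from the geometry's own method amount to? Take them one at a time. In the calculation, from B3LYP-D3(BJ)/def2-SVP to PBE0-D3(BJ)/def2-TZVP//B3LYP-D3(BJ)/def2-SVP the barrier, counted from the separated molecules, rises by 5.8 kcal/mol; both barriers are in electronic energy in the gas phase. Next, from B3LYP-D3(BJ)/def2-SVP to ωB97X-D/def2-SVP//B3LYP-D3(BJ)/def2-SVP the barrier, counted from the separated molecules, rises by 10.8 kcal/mol; both barriers are in electronic energy in the gas phase. Then from B3LYP-D3(BJ)/def2-SVP to M06-2X/6-311+G(d,p)//B3LYP-D3(BJ)/def2-SVP the barrier, counted from the separated molecules, rises by 14.8 kcal/mol; both barriers are in electronic energy in the gas phase.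

What about the surroundings? Put a continuum around the structures, one solvent at a time. The barrier, counted from the separated molecules, moves by 0.8 kcal/mol on the way from the gas phase into a conductor-like polarizable continuum model of toluene, at B3LYP-D3(BJ)/def2-SVP, in electronic energy: the two values count as about the same. With the second model, the barrier, counted from the separated molecules, rises by 1.7 kcal/mol on the way from the gas phase into the SMD (solvation model based on density) continuum model of toluene, at B3LYP-D3(BJ)/def2-SVP, in electronic energy. Now the other solvent. The barrier, counted from the separated molecules, rises by 1.5 kcal/mol on the way from the gas phase into a conductor-like polarizable continuum model of acetonitrile, at B3LYP-D3(BJ)/def2-SVP, in electronic energy. With its second model, the barrier, counted from the separated molecules, rises by 2.1 kcal/mol on the way from the gas phase into the SMD (solvation model based on density) continuum model of acetonitrile, at B3LYP-D3(BJ)/def2-SVP, in electronic energy.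

And where does the step lead?

The step has a reaction energy that comes to -40.7 kcal/mol in electronic energy between the minima at the two ends of the path at B3LYP-D3(BJ)/def2-SVP in the gas phase. The path shows a reaction energy that comes to -43.9 kcal/mol in electronic energy between the minima at the two ends of the path at ωB97M-V/def2-TZVP//B3LYP-D3(BJ)/def2-SVP in the gas phase.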